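`O[CH2:9][C:3]#[N:1]`

Two bonds have to change, C9-N1 and C9-C3, and the drawn reaction labels the atoms that carry them: `O[CH2:9][C:3]#[N:1]>>O[CH2:9][N+:1]#[C-:3]`. This step is classed by the bonds that change in it: a carbon-nitrogen bond forms and a carbon-carbon bond breaks; the other members are steps that start from one molecule, taken from two public data sets and computed anew, that share this pattern. Of a structure only the changing bonds, and which of them have an atom in common, decide on membership; 10 non-hydrogen atoms is the largest member's size. The reactant, `O[CH2:9][C:3]#[N:1]`, is hydroxyacetonitrile, a nitrile with two carbon atoms. Its methylene carbon C9 carries a hydroxyl group and two hydrogens, and its fourth bond is C9-C3, which leads to the carbon of the cyano group. C3 is joined by a triple bond to N1, the terminal atom of that chain. Neither C3 nor N1 carries a hydrogen, and every atom of this molecule is drawn with no formal charge. The reacting atoms are three: C9, C3 and N1. In the reactant, C3 stands between the other two in the order of connection, and C9 has no bond to N1. The step is an isomerisation of a single molecule: C9-C3 breaks and C9-N1 forms in the same step, and the cyano unit, attached to C9 through its carbon in the reactant, is attached through its nitrogen in the product. That product, `O[CH2:9][N+:1]#[C-:3]`, is hydroxymethyl isocyanide. Its new bond is C9-N1. N1 now bears two carbons, C9 and C3, and a formal positive charge, while C3 has N1 as its sole neighbour and bears a formal negative charge. The two barriers are taken from the minimum at the reactant end of the path; one level serves throughout, B3LYP-D3(BJ)/def2-SVP, for geometries and harmonic frequencies too; free energies are for an ideal gas at 1 atm, 298.15 K; in this class one molecule passes through the saddle point. To reach a free energy of activation the electronic barrier is corrected for zero-point energy, for thermal enthalpy and, through minus the temperature times its change, for entropy. This step's barrier: 55.4 kcal/mol in electronic energy, 53.8 kcal/mol in free energy; the correction is -1.6 kcal/mol. Counted over 250 of the class's steps, the correction has a median of -2.0 kcal/mol; the middle four fifths reach from -3.3 kcal/mol to -1.3 kcal/mol; the step told here lies inside that range. With only the electronic barrier of a further step in hand: take off 2.0 kcal/mol, keep 1.3 kcal/mol as margin; at least four of five counted steps lay inside. Applied here the rule yields 53.4 kcal/mol, the calculation 53.8 kcal/mol; that leaves 0.4 kcal/mol, which is inside the margin.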